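At the reactant end there are two separate molecules. One is `CC[CH:8]=[N+:9]=[N-:4]`, a diazo compound with an ethyl group on C8, which is doubly bonded to N9, and N9 in turn is doubly bonded to the terminal N4. As drawn, N9 carries the positive formal charge and N4 the negative one. The other is `FC(F)(F)[C:5]#[CH:7]`, an alkyne whose C5 bears the trifluoromethyl group and whose C7 bears a hydrogen. The product is `CC[C@H:8]1[N:9]=[N:4][C:5](C(F)(F)F)=[CH:7]1`, a ring of five atoms with the ethyl group still on C8 and the trifluoromethyl group still on C5.

Reading the two drawings against each other gives the list of changes. C8-C7 forms and N4-C5 forms, and with these the ring closes. C8-N9 drops to a single bond. The triple bond C7-C5 is drawn as a double bond in the product. The reacting atoms C8, N9, N4, C5 and C7 make up a ring of five atoms at the transition state.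

That leaves the questions a drawing cannot settle. How high is the climb? Where along the way does the top lie? How long are the two new bonds near the top, and how long are they when the ring has all but closed? Does the path pause anywhere between the two ends?

Two conventions are needed for what comes next. On bonding, bond orders are Wiberg bond orders in the IAO basis. On energies, barriers are counted from the complex of the two partners; unless something else is named they are given in electronic energy, in the gas phase, at B3LYP-D3(BJ)/def2-SVP.

The place to look on the way up is the pair of gaps between the two molecules, carbon to carbon at one end of the diazo unit and nitrogen to carbon at the other. The calculation finds that at 25% of the stretch of the path in which the bonds change the electronic energy at B3LYP-D3(BJ)/def2-SVP in the gas phase is 9.5 kcal/mol above the complex of the two partners, with C8-C7 at 2.30 Å (bond order 0.25), N4-C5 at 2.44 Å (0.17). As for the top itself, the transition state lies at 29% of the stretch of the path in which the bonds change, and judged by how far the bond changes have come, the transition state is early. For the climb, the path shows a 9.7 kcal/mol barrier in electronic energy above the complex of the two partners at B3LYP-D3(BJ)/def2-SVP in the gas phase. A single-point energy on the same geometries yields an 11.4 kcal/mol barrier in electronic energy above the complex of the two partners at ωB97M-V/def2-TZVP//B3LYP-D3(BJ)/def2-SVP in the gas phase.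

Each new bond has its own midpoint along the way. By the computed bond orders, C8-C7 reaches half of its change at 43% of the stretch of the path in which the bonds change, and N4-C5 reaches half of its change at 58% of that stretch. On the matter of a pause, the path has a single stage.

What remains is the product end, where the same two contacts are now ring bonds and the energy tells what closing the ring pays back. In the computed path, at 96% of the stretch of the path in which the bonds change the electronic energy at B3LYP-D3(BJ)/def2-SVP in the gas phase is 42.7 kcal/mol below the complex of the two partners, with C8-C7 at 1.54 Å (bond order 0.99), N4-C5 at 1.57 Å (0.97).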